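`O=[N+]([O-])c1ccc([C@@H:11]2[CH:7]=[CH:6][CH2:8][CH:2]=[CH:4]2)cc1`

One bond forms, H11-H8, and two break, H11-C11 and C8-H8. Both hydrogens stand on the six-membered ring of `O=[N+]([O-])c1ccc([CH:11]2[CH:7]=[CH:6][CH2:8][CH:2]=[CH:4]2)cc1`: H11 on C11, the ring carbon that also bears the nitrophenyl group, and H8 on C8, the methylene carbon across the ring from it. As drawn, from left to right, this step is a loss of dihydrogen from a cyclohexa-1,4-diene to an arene.

What happens to the rest of the ring? As drawn in the reactant, C7-C6 and C2-C4 are the two double bonds, and C11 and C8 are the saturated carbons between them. In the product, all six ring atoms belong to an arene ring, and C11 still carries the nitrophenyl group. So C11-C7, C11-C4, C6-C8 and C8-C2 gain double-bond character, while the bond order of C7-C6 and C2-C4 goes down.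

Where do the structures of this step come from? The saddle point and the minima on both sides were optimised at B3LYP-D3(BJ)/def2-SVP in the gas phase. Every other level here is a single point on those same structures.

That leaves three open questions. What does each change of level do to the barrier? How high is the barrier at each level? What energy separates the two sides of the step? For all that comes now, unless something else is named, an energy here is an electronic energy at B3LYP-D3(BJ)/def2-SVP in the gas phase, and a barrier is counted from the reactant at its lowest located minimum.

Take the changes of level one at a time, beginning with the shifts. In electronic energy in the gas phase, the change from B3LYP-D3(BJ)/def2-SVP to B3LYP/6-31G(d)//B3LYP-D3(BJ)/def2-SVP raises the barrier, counted from the reactant at its lowest located minimum, by 4.4 kcal/mol. For the second single point, in electronic energy in the gas phase, the change from B3LYP-D3(BJ)/def2-SVP to B3LYP-D3(BJ)/def2-TZVP//B3LYP-D3(BJ)/def2-SVP moves the barrier, counted from the reactant at its lowest located minimum, by 0.3 kcal/mol, which counts as about the same. Turning to the third, in electronic energy in the gas phase, the change from B3LYP-D3(BJ)/def2-SVP to M06-2X/6-31G(d)//B3LYP-D3(BJ)/def2-SVP raises the barrier, counted from the reactant at its lowest located minimum, by 5.0 kcal/mol. For the fourth, in electronic energy in the gas phase, the change from B3LYP-D3(BJ)/def2-SVP to ωB97X-D/def2-SVP//B3LYP-D3(BJ)/def2-SVP raises the barrier, counted from the reactant at its lowest located minimum, by 4.9 kcal/mol.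

How high, then, is the saddle point that has to be crossed for H11 and H8 to leave the ring as one molecule? Keeping the structures of the saddle point and of the minima on both sides as B3LYP-D3(BJ)/def2-SVP gave them, the barrier in electronic energy above the reactant at its lowest located minimum in the gas phase is 45.5 kcal/mol at B3LYP-D3(BJ)/def2-SVP, 49.9 kcal/mol at B3LYP/6-31G(d), 45.7 kcal/mol at B3LYP-D3(BJ)/def2-TZVP, 50.5 kcal/mol at M06-2X/6-31G(d) and 50.4 kcal/mol at ωB97X-D/def2-SVP.

Now the two sides of the step, with the arene and dihydrogen on the right. For the geometry's own level, the calculation has a reaction energy in electronic energy between the separate, relaxed molecules of the two sides at B3LYP-D3(BJ)/def2-SVP in the gas phase that comes to -5.1 kcal/mol. The single points, in the same order as before, begin with a reaction energy in electronic energy between the separate, relaxed molecules of the two sides at B3LYP/6-31G(d)//B3LYP-D3(BJ)/def2-SVP in the gas phase that comes to -7.8 kcal/mol. Next stands a reaction energy in electronic energy between the separate, relaxed molecules of the two sides at B3LYP-D3(BJ)/def2-TZVP//B3LYP-D3(BJ)/def2-SVP in the gas phase that comes to -6.9 kcal/mol. Then comes a reaction energy in electronic energy between the separate, relaxed molecules of the two sides at M06-2X/6-31G(d)//B3LYP-D3(BJ)/def2-SVP in the gas phase that comes to -2.1 kcal/mol, and the series closes with a reaction energy in electronic energy between the separate, relaxed molecules of the two sides at ωB97X-D/def2-SVP//B3LYP-D3(BJ)/def2-SVP in the gas phase that comes to 0.3 kcal/mol.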